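`c1c[c:4]([NH:5][C:3]([C@@H:7](c2ccc(cc2Cl)Cl)[O:2]CC)=[O:1])c2c(cccc2)n1`

A quinoline ring system, a benzene ring fused to a pyridine ring, and a dichlorophenyl ring with chlorine atoms ortho and para to its point of attachment are joined through an amide chain. The pyridine ring carbon C4, beside the fusion, bears the nitrogen N5; N5 also carries H5 and the carbonyl carbon C3, and C3 carries O1 and C7. The carbon C7 holds the dichlorophenyl ring and the ethoxy oxygen O2. The structure is drawn here: `c1c[c:4]([NH:5][C:3]([C@@H:7](c2ccc(cc2Cl)Cl)[O:2]CC)=[O:1])c2c(cccc2)n1`. The moving part is C3-N5, between the carbonyl carbon and the amide nitrogen. The step is a rotation about the bond from carbon to nitrogen of an N-aryl amide. C4 and H5 trade places: C4 is on the side of O1 in the starting form, H5 in the final form. Both energies and geometries were taken from a neural network potential, OrbMol v2.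

The forecaster read the starting form as the usual secondary amide arrangement, with H5 leaning toward the ethoxy oxygen in a weak contact, a ring hydrogen beside C4 touching O1, and the quinoline turned out of the amide plane by its peri hydrogen. The final form, it reasoned, lost both contacts and pressed the quinoline against the substituted carbon C7, and O1 and the ether oxygen might also repel each other. It therefore placed the end somewhat above the ordinary cost of such a flip in an anilide. For the barrier it began from the price of breaking the overlap between the nitrogen lone pair and the carbonyl in a simple amide. The electron-poor quinoline, it judged, competed for that lone pair and could share electrons with it at the saddle point, which brought the barrier down. The lost hydrogen contact added a little back, and crowding in the starting form offset a little of that. It also pictured C3-N5 stretching at the saddle point as the partial double bond gave way.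

Gas-phase electronic energy is meant, measured from the starting form, where nothing else is named. The computation finds a 17.7 kcal/mol barrier in electronic energy, alongside a free energy barrier of 17.4 kcal/mol at 298 K (low modes after Grimme). The barrier comes from one starting conformer. On the barrier in electronic energy the forecaster gave 16.0 kcal/mol, which is 1.7 kcal/mol too low. Counted from the start, the final form is 3.9 kcal/mol higher in electronic energy. The free energy of the step at 298 K comes to 4.9 kcal/mol. On the end minus the start in electronic energy the forecaster said 5.0 kcal/mol, which is 1.1 kcal/mol too high. The same profile holds a barrier of 13.8 kcal/mol in electronic energy for the way back. The potential imitates ωB97M-V with def2-TZVPD.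

The geometries follow. C3-N5 is 1.36 Å in the starting form, 1.44 Å at the top of the barrier and 1.37 Å in the final form. For the axis at the saddle point the guess came to 1.43 Å, 0.01 Å too short. The sum of the three bond angles at N5 moves from 360° through about 345° at the top of the barrier to 359°. C3-O1 measures 1.19 Å at the top of the barrier, against 1.21 Å in the starting form and 1.21 Å in the final form. C3-C7 moves from 1.54 Å in the starting form to 1.53 Å at the top of the barrier and to 1.54 Å in the final form. The dihedral angle O1-C3-N5-H5 reads 73° at the top of the barrier, against about 180° in the starting form and about -10° in the final form. The torsion O1-C3-N5-C4 goes from about 0° in the starting form to -64° at the top of the barrier and to about 180° in the final form. At the top of the barrier C4 and H5 straddle the carbonyl plane and lean toward O1. C7-C3 turns as well on the way: the dihedral angle O2-C7-C3-O1 is about 170° in the starting form, 103° at the top of the barrier and about 120° in the final form. N5-C4 turns as well on the way. The contact H5···O2 goes from 2.0 Å through 3.8 Å at the top of the barrier to 3.7 Å. Just one of the two paths over the top was computed.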